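On seeing `CCC[NH2+:1][C@](c1ncn(-c2ccc(c(c2)C#N)N2CCCCCCC2)c1)([O-:8])OCC(F)(F)F.[nH:2]1cccc[c:7]1=[O:3]>>n1c([C@@]([OH:8])(OCC(F)(F)F)[NH:1]CCC)cn(c1)-c1cc(C#N)c(cc1)N1CCCCCCC1.[OH:3][c:7]1[n:2]cccc1`, the forecaster thought first of the charge separation in the substrate.

In kind, the step is a proton relay via 2-pyridone which converts a zwitterionic tetrahedral adduct into the neutral one.

Which bonds have to change? The substrate bears a formal positive charge on N1 and a formal negative charge on O8. The pyridone holds H2 on N2 and has its oxygen O3 on C7. Reading across the arrow, O8-H2 forms, H1-O3 forms, N1-H1 breaks and N2-H2 breaks.

How high should the barrier be? The forecaster reasoned that this charge separation would be very costly. It concluded that neutralising the charges should release a great deal of energy. It expected the reactant to be a shallow minimum lying high in energy. The forecaster judged that the trifluoroethoxy group and the imidazole ring would temper the basicity of O8 only somewhat. It thought O8 would remain the strongest base present, and that the ammonium proton would be quite acidic. The forecaster argued that the barrier of so strongly downhill a step should mostly reflect the reorganisation of the ring and the cost of moving two protons together.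

What should the saddle point look like? The forecaster pictured O8 pulling H2 off N2 as the driving event. It reasoned that O3 would then become more basic and draw H1 off N1. H2 should sit close to O8, near or slightly past the midpoint of its transfer. H1 would stay closer to N1 than to O3. The forecaster argued that so strong a release of energy should give an early saddle point, and that neither new oxygen-hydrogen bond should come near its final length.

What does the calculation say about the energy?

A neural network potential named OrbMol v2 yielded energies and geometries. Numbers mean gas-phase electronic energy, measured from the starting minimum, unless noted; at the reactant end the molecules lie together as one complex.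

The step comes out with a -5.1 kcal/mol reaction energy, between the two end minima, the products lying together as one complex. The reactant faces a 4.3 kcal/mol barrier. The blind guess of 2.5 kcal/mol for the barrier came out 1.8 kcal/mol too low. The barrier rests on one initial conformer.

How do the two bonds that break look? The reactant has N1-H1 of length 1.05 Å at the reactant end of the path and N2-H2 at 1.05 Å in the path's first minimum. At the saddle point, N1-H1 at the transition state, 1.18 Å, is shorter than N2-H2, 1.28 Å. GFN2-xTB yielded the Wiberg bond orders. The calculation assigns these two bonds a bond order of 0.56 for N1-H1 in the transition structure and a bond order of 0.43 for N2-H2. The carbon-oxygen bond of the pyridone shows a bond order of 1.35 for O3-C7.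

And the two new bonds? The saddle point carries a bond order of 0.44 for O8-H2 and a bond order of 0.32 for H1-O3.

Now the bond to O8. The product has O8-H2 at 0.99 Å at the end of the path. The optimised saddle point shows an O8-H2 length of 1.20 Å in the transition state. The guess of 1.20 Å for O8-H2 turned out right to the printed digit.

There remains the bond to O3. The product has H1-O3 at 1.00 Å at the path's product end. The saddle point shows H1-O3 measuring 1.33 Å at the saddle. The guess of 1.40 Å for H1-O3 lay 0.07 Å too long. The potential approximates ωB97M-V with def2-TZVPD. The energy of the saddle point was lowered by three tenths of a kcal/mol, a shift fitted to DFT on like steps.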